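The ring of atoms in which the bonds change is put together from two molecules: `[NH:1]=[CH2:3].N[C:5](=O)[OH:9]>>N[C:5](=O)[NH:1][CH2:3][OH:9]`. In this step, as in every member of its class, a carbon-nitrogen bond forms, a carbon-oxygen bond forms, a carbon-oxygen bond breaks and a carbon-nitrogen double bond becomes a single bond; the members are steps that start from two molecules, all from a public data set and recomputed here. In the steps of one class the same bonds change and the same ones share an atom; the members have at most 10 non-hydrogen atoms.

At the saddle point that ring holds four atoms: N1, C3, O9 and C5. One molecule, `[CH2:3]=[NH:1]`, is methanimine, with C3 and N1 joined by a double bond; C3 carries two hydrogens and N1 carries one. The other, `N[C:5](=O)[OH:9]`, is carbamic acid: C5 carries an amino group, a carbonyl oxygen and the hydroxyl oxygen O9, which has one hydrogen of its own. Both molecules are drawn neutral, with no formal charge on any atom. On the nitrogen side, the new N1-C5 bond forms between the imine nitrogen and the acid carbon. On the oxygen side, O9 changes partner: the C5-O9 bond breaks and a new C3-O9 bond forms, which puts the hydroxyl group on the imine carbon. The C3-N1 bond drops to a single bond. The product, `N[C:5](=O)[NH:1][CH2:3][OH:9]`, is a urea bearing a hydroxymethyl group: C5 now bears two nitrogens and the carbonyl oxygen, N1 bears C5, C3 and one hydrogen, and C3 bears N1, the hydroxyl group and two hydrogens.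

B3LYP-D3(BJ)/def2-SVP for energies, geometries and harmonic frequencies alike, ideal gases at 298.15 K and 1 atm each; in this class two molecules meet at the saddle point, and barriers count from the separated molecules. The Gibbs free energy of activation is the electronic barrier plus the changes in zero-point energy and thermal enthalpy, plus the entropy term, which is minus the temperature times the change in entropy. This step's barrier goes from 50.3 kcal/mol in electronic energy to 63.1 kcal/mol in free energy: by +12.8 kcal/mol. At the saddle point the two partners travel and tumble as one body; the free motion that is lost shows in the entropy term, +12.9 kcal/mol by itself. Four in five of 65 counted steps of the class show a correction from +10.7 kcal/mol to +14.0 kcal/mol, median +12.3 kcal/mol; this step's correction lies inside that range. With only the electronic barrier of a further step in hand: add 12.3 kcal/mol, keep 1.7 kcal/mol as margin; at least four of five counted steps lay inside. On this step the rule predicts 62.6 kcal/mol, the calculation finds 63.1 kcal/mol, 0.5 kcal/mol away, inside the margin.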